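At the reactant end of the path stand two partners, and the drawing is all there is to trust so far: `[CH2:1]=[O+:4][O-:5].CO[C:9](C)=[CH2:3]>>CO[C@:9]1(C)[CH2:1][O:4][O:5][CH2:3]1`. What kind of step is this? The step drawn here, read from left to right, is a 1,3-dipolar cycloaddition of a carbonyl oxide to an alkene.

Take the left side apart, atom by atom. In the carbonyl oxide, C1 is a methylene carbon, double-bonded to O4; O4 carries the positive formal charge and a single bond to O5, and O5 carries the negative one. In the alkene, C9 bears a methoxy group and a methyl group and is double-bonded to C3, a methylene carbon. Now the right side, checked the same way. The drawn product holds a five-membered ring with two neighbouring oxygens. Walk round it by labels: C9, C1, O4, O5, C3, and back to C9. Two bonds form, C1-C9 and O5-C3. C1-O4 drops to a single bond, and C9-C3 drops to a single bond. O4 and O5 stay joined, and the formal charges are gone from the drawing. C9 keeps its methoxy group and its methyl group. The transition state on this path has the endo shape, with the methyl group as its reference.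

That much is drawing. Any number has to come with its terms. The level is B3LYP-D3(BJ)/def2-SVP in the gas phase and the energies are given in electronic energy, unless something else is named; a barrier is counted from the complex of the two partners. The bond orders are of Wiberg's kind, in the IAO basis.

The atoms to watch are C1 with C9 and O5 with C3. How far apart do those pairs stand, and what energy goes with that? 2% into the stretch of the path in which the bonds change, the electronic energy at B3LYP-D3(BJ)/def2-SVP in the gas phase stands at 5.3 kcal/mol above the complex of the two partners; C1-C9 is 2.70 Å long (bond order 0.07), O5-C3 is 2.66 Å long (0.06).

Do C1, C9, O5 and C3 pass through a saddle point, and where does it lie? The transition state comes at 39% of the stretch of the path in which the bonds change. How high does that saddle point stand? The climb comes out as a barrier in electronic energy above the complex of the two partners at B3LYP-D3(BJ)/def2-SVP in the gas phase that comes to 9.1 kcal/mol. Beside that figure stands a barrier in electronic energy above the complex of the two partners at ωB97M-V/def2-TZVP//B3LYP-D3(BJ)/def2-SVP in the gas phase that comes to 10.9 kcal/mol.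

How far have C1-C9 and O5-C3 come at the saddle point, taken as a pair? The two forming bonds have made 27% of their change in bond order at the transition state, on average: by that measure (under 40% early, over 60% late) it is early; where it lies on the way, in per cent of the stretch, is another measure. Along the path the bonds change in one stage.

Stay with those two bonds. Past the saddle point, how long are C1-C9 and O5-C3, and what bond orders do they carry? 98% into the stretch of the path in which the bonds change, the electronic energy at B3LYP-D3(BJ)/def2-SVP in the gas phase stands at 37.9 kcal/mol below the complex of the two partners; C1-C9 is 1.64 Å long (bond order 0.91), O5-C3 is 1.59 Å long (0.90). The point at 98% of that stretch is not the path's end: its energy stands 12.0 kcal/mol above the minimum at the product end of the path. The calculation gives a -49.9 kcal/mol reaction energy in electronic energy between the minima at the two ends of the path at B3LYP-D3(BJ)/def2-SVP in the gas phase.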